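`COC/[CH:3]=[CH:5]\[O:4][CH2:7]/[CH:1]=[CH:9]/C`

Two bonds carry this step. C3-C9 forms and O4-C7 breaks, and the four bonds between them shift along. C5-O4 rises to a double bond and C7-C1 rises to a double bond, while C3-C5 drops to a single bond and C1-C9 drops to a single bond. The starting material is `COC/[CH:3]=[CH:5]\[O:4][CH2:7]/[CH:1]=[CH:9]/C`, an allyl vinyl ether with a methoxymethyl group on C3 and a methyl group on C9. The product is `COC[C@@H:3]([C@H:9](C)[CH:1]=[CH2:7])[CH:5]=[O:4]`, an aldehyde with a terminal alkene and two neighbouring stereocentres, C3 and C9. At the transition state the reacting atoms form a ring of six atoms, and the calculation has it in the boat shape.

How high is the barrier of this rearrangement? And which number is meant when somebody quotes "the barrier" of this saddle point? A convention has to be fixed before any energy is named: the level is ωB97M-V/def2-TZVP//B3LYP-D3(BJ)/def2-SVP in the gas phase and the energies are given in electronic energy, unless something else is named; a barrier is counted from the reactant at its lowest located minimum.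

On that footing the saddle point stands at a 35.3 kcal/mol barrier in electronic energy above the reactant at its lowest located minimum at ωB97M-V/def2-TZVP//B3LYP-D3(BJ)/def2-SVP in the gas phase. This is the bare number, with the nuclei held still. What does the vibration of the nuclei do to it? With that correction in place, the computed result is a 34.0 kcal/mol barrier in electronic energy with zero-point energy above the reactant at its lowest located minimum at ωB97M-V/def2-TZVP//B3LYP-D3(BJ)/def2-SVP in the gas phase. The next kind of energy is the enthalpy, and here going from electronic energy to enthalpy at B3LYP-D3(BJ)/def2-SVP in the gas phase lowers the barrier, counted from the reactant at its lowest located minimum, by 1.8 kcal/mol.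

Then comes the quantity that a rate depends on. The free energy of activation is the difference in free energy between the transition state and the reactant, with the thermal and entropy terms of both counted in at a given temperature and standard state. Its value hangs on how the softest vibrations are handled. With the low modes treated after Grimme, the calculation arrives at a 35.3 kcal/mol barrier in free energy (low modes after Grimme, 1 atm) above the reactant at its lowest located minimum at ωB97M-V/def2-TZVP//B3LYP-D3(BJ)/def2-SVP in the gas phase. Does the standard state matter for a step in which one molecule turns into one molecule? For the one molar state the answer is a 35.3 kcal/mol barrier in free energy (low modes after Grimme, 1 M) above the reactant at its lowest located minimum at ωB97M-V/def2-TZVP//B3LYP-D3(BJ)/def2-SVP in the gas phase. Treating every mode as a plain harmonic vibration gives a 36.4 kcal/mol barrier in free energy (harmonic, 1 atm) above the reactant at its lowest located minimum at ωB97M-V/def2-TZVP//B3LYP-D3(BJ)/def2-SVP in the gas phase.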